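Groups first, as drawn in `C[C:6]#[N+:7][N-:5]/[CH:8]=[N:3]/C1OCCO1>>C[c:6]1[n:7][n:5][cH:8][n:3]1C1OCCO1`: a methyl group sits on C6, a dioxolane ring sits on N3 through the carbon between its two oxygens, and C8 carries one hydrogen. As drawn, from left to right, this step is a ring closure of an N-imidoyl nitrile imine to a 4H-1,2,4-triazole. The reactant is an open chain of five atoms. C6 is triply bonded to N7, which bears the formal plus charge; N7 is bonded to N5, which bears the formal minus charge; N5 is bonded to C8; and C8 is double-bonded to N3. C6 and N3 stand at the two ends of this chain. The new bond C6-N3 closes a five-membered ring made of C6, N7, N5, C8 and N3, and the formal charges are gone. C6-N7 is now drawn as a double bond, N5-C8 rises to a double bond, and C8-N3 drops to a single bond. N3 now bears the dioxolane ring and two ring bonds, and C6 bears the methyl group and two ring bonds. Barriers from the reactant at its lowest located minimum, in electronic energy, in the gas phase, on geometries optimised at B3LYP-D3(BJ)/def2-SVP. 5.4 kcal/mol at B3LYP-D3(BJ)/def2-SVP, 3.8 kcal/mol at ωB97M-V/def2-TZVP: this step's barrier moves by -1.6 kcal/mol between the two. Its class, 65 steps computed alike, has a median of -1.1 kcal/mol for that change, with eight of ten from -1.8 kcal/mol to -0.8 kcal/mol: this step lies inside that span. Take the barrier at B3LYP-D3(BJ)/def2-SVP of a next step computed alike and add the median of its class; the barrier at ωB97M-V/def2-TZVP should lie within 0.7 kcal/mol of that: among the steps counted the allowance covered eight of ten or more. Two distances for this step: 1.6 kcal/mol between its barriers at B3LYP-D3(BJ)/def2-SVP and at ωB97M-V/def2-TZVP as they stand, 0.5 kcal/mol once the median is added (4.3 kcal/mol): the latter is within the allowance. None of the 65 steps counted is this step.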